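`CC1(C)[O:6][CH2:8]1`

Two methyl groups sit on the ring carbon next to O6, and the other ring carbon, C8, bears the two hydrogens H8a and H8b: `CC1(C)[O:6][CH2:8]1>>CC1(C)[O+:6]=[C-:8]1.[H][H]`. A class here gathers steps in which the same bonds change; in this step a hydrogen-hydrogen bond forms, two carbon-hydrogen bonds break and a carbon-oxygen single bond becomes a double bond; its fellow members are steps that start from one molecule, from two public data sets, recomputed here. For the class it counts which bonds change and which of them share an atom, nothing else in the molecule; no member has more than 8 non-hydrogen atoms.

The reactant, `CC1(C)[CH2:8][O:6]1`, is an epoxide: a three-membered ring of one oxygen and two carbons, with no charge anywhere as drawn. The carbon with the methyl groups has four bonds to non-hydrogen atoms and holds no hydrogen of its own. O6 has two bonds, one to each ring carbon, and also holds no hydrogen. C8 is the methylene end of the ring: its four bonds go to O6, to the carbon with the methyl groups, to H8a and to H8b. Both hydrogens of the step stand on this one carbon. C8-H8a breaks and C8-H8b breaks. H8a-H8b forms, and that new bond is the whole of the second product, a hydrogen molecule, `[H][H]`. The other product, `CC1(C)[C-:8]=[O+:6]1`, is new in its C8-O6 double bond, with a formal positive charge on O6 and a formal negative charge on C8, which now bears two bonds to ring atoms and no hydrogen. At the saddle point C8, H8a and H8b form a ring of three atoms, and O6 lies outside it.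

The two barriers are taken from the minimum at the reactant end of the path; one level serves throughout, B3LYP-D3(BJ)/def2-SVP, for geometries and harmonic frequencies too; free energies are for an ideal gas at 1 atm, 298.15 K; in this class one molecule passes through the saddle point. From electronic to Gibbs free energy a barrier adds three changes: zero-point energy, thermal enthalpy, and entropy times minus the temperature. The electronic barrier of this step, 91.4 kcal/mol, becomes 85.1 kcal/mol in free energy: the correction amounts to -6.3 kcal/mol. -0.2 kcal/mol is the entropy term by itself: translation and nearly all rotation of the single molecule carry through to the saddle point unchanged. -6.5 kcal/mol is the median correction over 64 of the class's steps, and -7.2 kcal/mol to -6.1 kcal/mol holds four in five of them; the step told here lies inside that range. The rule to carry over: electronic barrier less 6.5 kcal/mol gives the barrier in free energy, within 0.7 kcal/mol for at least four in five counted steps. Tried on this step: 91.4 kcal/mol with 6.5 kcal/mol taken off comes to 84.9 kcal/mol; the calculation gives 85.1 kcal/mol: 0.2 kcal/mol off, inside the margin.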